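`C[CH:2](C)[S:9][S@@:4](c1ccccc1F)=[O:1]>>C[C:2](C)=[S:9].Fc1ccccc1[S:4][OH:1]`

`C[CH:2](C)[S:9][S@@:4](c1ccccc1Cl)=[O:1]>>C[C:2](C)=[S:9].Clc1ccccc1[S:4][OH:1]`

The two reactions drawn here belong to one class: read from left to right, each is a syn elimination of a thiosulfinate over five centres, giving a thiocarbonyl compound and a sulfenic acid.

The reacting core is the same in both reactions. An isopropyl group is bound through its central carbon, C2, to the sulfur S9, and C2 bears the hydrogen H2 and two methyl groups. S9 is joined to a second sulfur, S4, which carries the oxygen O1 by a double bond and also an aryl ring. In the 2-fluorophenyl member and the 2-chlorophenyl member alike, H2 passes from C2 to O1: the H2-O1 bond forms, and the H2-C2 and S9-S4 bonds break. C2-S9 rises to a double bond, and S4-O1 drops to a single bond. At the transition state the reacting atoms form a ring of five atoms: H2, C2, S9, S4 and O1. The one group changed is the halogen on the aryl ring: fluorine in the 2-fluorophenyl member, chlorine in the 2-chlorophenyl member. S4, an atom that loses a bond, is attached to a ring carbon, and the halogen stands on the neighbouring ring carbon, outside the five reacting atoms. Both reactions give the same thiocarbonyl compound, which keeps the two methyl groups on C2. The second product is a sulfenic acid in which S4 bears the aryl ring, with its halogen, and the hydroxy group made of O1 and the former H2.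

The zero of both barriers is the reactant at its lowest located minimum; at 1.0 kcal/mol or less a gap counts as too close to call; the geometries come from B3LYP-D3(BJ)/def2-SVP for both levels; electronic energy and the gas phase apply to every barrier here. At B3LYP-D3(BJ)/def2-SVP the calculation gives 16.8 kcal/mol for the 2-fluorophenyl member and 16.4 kcal/mol for the 2-chlorophenyl member: the two lie 0.4 kcal/mol apart, too close to call. The 2-fluorophenyl member comes to a barrier of 29.4 kcal/mol at ωB97M-V/def2-TZVP, the 2-chlorophenyl member to one of 28.3 kcal/mol; the 2-chlorophenyl member's is the lower by 1.1 kcal/mol. The change from B3LYP-D3(BJ)/def2-SVP to ωB97M-V/def2-TZVP moves the 2-fluorophenyl member's barrier by +12.6 kcal/mol and the 2-chlorophenyl member's by +11.9 kcal/mol; the gap between the two, counted as the 2-chlorophenyl member's barrier less the 2-fluorophenyl member's, changes from -0.4 kcal/mol to -1.1 kcal/mol, by 0.7 kcal/mol. Over 87 counted pairs, made of 71 reactions of this class, by size, the median move is 11.2 kcal/mol for a barrier and 0.7 kcal/mol for a gap, and eight gaps of ten move by 1.3 kcal/mol or less; 39 of the pairs have a gap that is called at B3LYP-D3(BJ)/def2-SVP: at ωB97M-V/def2-TZVP the order is kept in 30 of these, turned round in 1 and too close to call in 8; the class's count takes in this pair too. Where a further pair of the class comes in, the gap at ωB97M-V/def2-TZVP is estimated as the gap at B3LYP-D3(BJ)/def2-SVP, plus or minus 1.3 kcal/mol in eight cases of ten; a barrier by itself moves by 11.2 kcal/mol in the median, at least twice as far as a gap (0.7 kcal/mol); these numbers leave aside how near either level comes to the truth. Here the gap moves by 0.7 kcal/mol, which is within the allowance of 1.3 kcal/mol; too close to call at B3LYP-D3(BJ)/def2-SVP, the pair's order is called at ωB97M-V/def2-TZVP: the 2-chlorophenyl member has the lower barrier.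

How often such an estimate holds was counted on some computed cases of the class; for further cases it may hold less often.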